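`CO[B:7](OC)[C:8](C)(C)[C:4](C#N)=[O:9]`

Before any number, what actually sits on the atoms that react? Boron B7 carries two methoxy groups and is bonded to C8. C8 carries two methyl groups and is joined to C4, and C4 bears a cyano group and the carbonyl oxygen O9. The reaction as drawn is `CO[B:7](OC)[C:8](C)(C)[C:4](C#N)=[O:9]>>CO[B:7](OC)[O:9][C:4](C#N)=[C:8](C)C`.

As drawn, from left to right, this step is a 1,3-shift of boron from carbon to oxygen in an alpha-boryl ketone.

What must change to get from one side to the other? The new bond B7-O9 forms and B7-C8 breaks. C8-C4 rises to a double bond, and C4-O9 drops to a single bond.

The saddle point and the minima on both sides were optimised at B3LYP-D3(BJ)/def2-SVP, and every other level named below is a single point on those geometries. A sceptic has three things to ask. How high is the barrier? What number does each other level give for it? And where does the product lie against the reactant?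

Here the level is B3LYP-D3(BJ)/def2-SVP in the gas phase, energies are told in electronic energy and a barrier is measured from the reactant at its lowest located minimum, save where something else is named. On the optimised path the step has a 30.4 kcal/mol barrier at B3LYP-D3(BJ)/def2-SVP in the gas phase, in electronic energy, above the reactant at its lowest located minimum.

Is that number tied to its basis set? A single point that keeps the functional and changes the basis set gives a 31.7 kcal/mol barrier at B3LYP-D3(BJ)/def2-TZVP//B3LYP-D3(BJ)/def2-SVP in the gas phase, in electronic energy, above the reactant at its lowest located minimum. What of another functional on that second basis set? One such single point returns a 30.3 kcal/mol barrier at M06-2X/def2-TZVP//B3LYP-D3(BJ)/def2-SVP in the gas phase, in electronic energy, above the reactant at its lowest located minimum. A further functional on that basis set yields a 32.1 kcal/mol barrier at ωB97X-D/def2-TZVP//B3LYP-D3(BJ)/def2-SVP in the gas phase, in electronic energy, above the reactant at its lowest located minimum.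

Now the other end of the path, taken in the same sequence. The optimised minima give a -25.5 kcal/mol reaction energy at B3LYP-D3(BJ)/def2-SVP in the gas phase, in electronic energy, between the reactant and the product, each at its lowest located minimum. The single point with the second basis set gives a -25.7 kcal/mol reaction energy at B3LYP-D3(BJ)/def2-TZVP//B3LYP-D3(BJ)/def2-SVP in the gas phase, in electronic energy, between the reactant and the product, each at its lowest located minimum. The next functional returns a -27.1 kcal/mol reaction energy at M06-2X/def2-TZVP//B3LYP-D3(BJ)/def2-SVP in the gas phase, in electronic energy, between the reactant and the product, each at its lowest located minimum. The last one yields a -22.9 kcal/mol reaction energy at ωB97X-D/def2-TZVP//B3LYP-D3(BJ)/def2-SVP in the gas phase, in electronic energy, between the reactant and the product, each at its lowest located minimum.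

How far does each barrier stand from the one at the level of the geometry? The basis set comes up for inspection first. With B3LYP-D3(BJ)/def2-SVP as the reference, B3LYP-D3(BJ)/def2-TZVP//B3LYP-D3(BJ)/def2-SVP gives a barrier, counted from the reactant at its lowest located minimum, that is 1.3 kcal/mol higher, in electronic energy in the gas phase. Then comes the second functional. With B3LYP-D3(BJ)/def2-SVP as the reference, M06-2X/def2-TZVP//B3LYP-D3(BJ)/def2-SVP moves the barrier, counted from the reactant at its lowest located minimum, by no more than 0.1 kcal/mol, in electronic energy in the gas phase: the two values count as about the same. The third functional remains to be checked. With B3LYP-D3(BJ)/def2-SVP as the reference, ωB97X-D/def2-TZVP//B3LYP-D3(BJ)/def2-SVP gives a barrier, counted from the reactant at its lowest located minimum, that is 1.7 kcal/mol higher, in electronic energy in the gas phase.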